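`Fc1ccccc1CC[S@H+:7][SiH2-:9]`

The bond to make is Si9-H7 and the bond to break is S7-H7, in `Fc1ccccc1CC[S@H+:7][SiH2-:9]>>Fc1ccccc1CC[S:7][SiH3:9]`. The step drawn here, read from left to right, is a shift of a hydrogen from sulfur to silicon in the Lewis adduct of a silylene with a single thiol molecule, the second half of the insertion into the S-H bond, computed in the gas phase. The reactant is one molecule that carries two formal charges of opposite sign. Its carbon frame is a benzene ring with fluorine on one ring carbon and, on the neighbouring ring carbon, a chain of two methylene groups that ends at S7. S7 holds the positive charge and bears three groups: that chain, H7 and Si9. Si9 holds the negative charge and, besides S7, bears two hydrogens that have no label. H7 is the one hydrogen on S7, and S7 and Si9 are directly bonded, so H7 has to pass from one atom to its neighbour. In the product both formal charges are gone: the new Si9-H7 bond gives Si9 three hydrogens beside S7, and S7 now bears the chain and Si9.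

Barriers from the reactant at its lowest located minimum, in electronic energy, in the gas phase, on geometries optimised at B3LYP-D3(BJ)/def2-SVP. The barrier of this step: 18.9 kcal/mol at B3LYP-D3(BJ)/def2-SVP; 21.9 kcal/mol at ωB97M-V/def2-TZVP; the move, +3.0 kcal/mol. The median move among 141 steps of its class computed alike is +3.7 kcal/mol; eight of ten of those steps lie between +2.9 kcal/mol and +4.8 kcal/mol: this step lies inside that span. For a next step computed alike, put the ωB97M-V/def2-TZVP barrier at the B3LYP-D3(BJ)/def2-SVP barrier plus the class's median, allowance 1.1 kcal/mol: no fewer than eight of ten counted steps lay within the allowance. This step's own two misses: 3.0 kcal/mol with nothing added, 0.7 kcal/mol with the median added (22.6 kcal/mol against 21.9 kcal/mol); the second is within the allowance. This step is itself among the 141 steps counted.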